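The forecaster's first thought came at this drawing: `CO[C:5]1=[CH:9][CH:6]=[CH:1][C@H:4]1[SiH3:7]>>CO[C:5]1=[CH:4][C@H:1]([SiH3:7])[CH:6]=[CH:9]1`. The forecaster thought of a silyl group moving from one ring carbon to its neighbour.

I check the drawing myself. The ring has five atoms. On the left, C4 is the one saturated ring carbon, and it carries the silyl group. C5 bears the methoxy group. C5 and C9 share one double bond. C1 and C6 share the other. On the right, C1 is the saturated carbon and carries the silicon. So Si7-C1 forms and Si7-C4 breaks. C4-C5 rises to a double bond. C6-C9 rises to a double bond. C1-C6 drops to a single bond. C9-C5 drops to a single bond.

The step drawn here, read from left to right, is a [1,5]-sigmatropic shift of a silyl group around a cyclopentadiene ring.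

I follow the forecaster's line now, one step at a time. The forecaster pictured Si7 bridging C4 and C1 at the saddle point. The forecaster reasoned that silicon was large and polarisable. The forecaster argued that the silicon-carbon bond was long and weak. The forecaster concluded that the shift should come easily. The forecaster assumed the methoxy group would neither raise nor lower the barrier much.

Next come the lengths. The forecaster expected a nearly symmetric saddle point because C4 and C1 were ring carbons of very similar type. The methoxy group was thought to differentiate them only mildly. Both silicon-carbon bonds should be stretched well beyond a normal single bond and should stay short of full separation. The forecaster judged the product side marginally less favourable. It reasoned that Si7-C1 might be a little longer than Si7-C4 at the saddle point, but that runs Hammond's postulate backwards, since a less favourable product points to a later saddle point and a shorter forming bond. The forecaster concluded that the transition state would lie midway along the path.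

Now I turn to the calculation. I fix the convention for the energies: barriers are counted from the reactant at its lowest located minimum; unless something else is named they are given in enthalpy, in the gas phase, at PBE0-D3(BJ)/def2-TZVP//B3LYP-D3(BJ)/def2-SVP. I take the balance of the step next, and I note a reaction energy of -0.7 kcal/mol in enthalpy between the separate, relaxed molecules of the two sides at PBE0-D3(BJ)/def2-TZVP//B3LYP-D3(BJ)/def2-SVP in the gas phase.

What does the climb cost? The calculation gives a barrier of 12.5 kcal/mol in enthalpy above the reactant at its lowest located minimum at PBE0-D3(BJ)/def2-TZVP//B3LYP-D3(BJ)/def2-SVP in the gas phase. The blind forecast of 14.0 kcal/mol for the barrier in enthalpy above the reactant at its lowest located minimum at PBE0-D3(BJ)/def2-TZVP//B3LYP-D3(BJ)/def2-SVP in the gas phase lies 1.5 kcal/mol over the calculated value and counts as a hit.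

Is there anything on the way up? The path runs in one stage. The saddle point carries a single imaginary frequency of 376i cm-1.

I take the bond that opens. It starts from Si7-C4 at 1.91 Å at the reactant end of the path. The optimised saddle point has Si7-C4 at 2.14 Å at the transition state. The forecast of 2.22 Å for Si7-C4 is 0.08 Å longer than the calculated value and counts as a hit.

I take the bond that closes. Its final value is Si7-C1 at 1.92 Å at the product end of the path. The saddle point has Si7-C1 at 2.12 Å at the transition state. The forecast of 2.27 Å for Si7-C1 is 0.15 Å longer than the calculated value and counts as a hit. I set the two side by side: Si7-C1 at the transition state, 2.12 Å, and Si7-C4, 2.14 Å, are about the same.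

I want the electrons now. The charges are IAO charges and the bond orders are of Wiberg's kind, in the IAO basis, at B3LYP-D3(BJ)/def2-SVP. Silicon comes first, and I write down Si7 with a charge of 0.65 e at the reactant end of the path, then Si7 with a charge of 0.69 e at the transition state. The carbon it leaves has C4 with a charge of -0.37 e at the reactant end of the path, then C4 with a charge of -0.29 e at the transition state. The carbon it reaches has C1 with a charge of -0.19 e at the reactant end of the path, then C1 with a charge of -0.27 e at the transition state.

Then I walk around the ring. One pair of ring bonds shows a C4-C5 bond order of 1.29 and a C6-C9 bond order of 1.43. The other pair shows a C1-C6 bond order of 1.34 and a C9-C5 bond order of 1.37. The silicon bridge shows an Si7-C1 bond order of 0.45 and an Si7-C4 bond order of 0.43.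

How far along is the saddle point? Si7-C1 stands at 53% of its change in bond order. Si7-C4 stands at 51% of its change in bond order. The two forming and breaking bonds have made 52% of their change in bond order on average. The motion itself is my next check. Of the stretching of the two forming and breaking bonds in the imaginary mode, Si7-C1 makes up 50%. Of the stretching of the two forming and breaking bonds in the imaginary mode, Si7-C4 makes up 50%. The calculation also yields a synchronicity of 0.97 at the transition state. The blind forecast that the transition state would be central holds: this is a central transition state.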